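How much energy does the opening of `CC(C)(C)[C@@H:9]1[CH2:4][C:3](=O)[O:8]1` into `CC(C)(C)C=O` and `C=C=O` take, and what does its transition state look like?

The forecaster pictured the reverse of a cycloaddition of a ketene to a carbonyl group. It reasoned that making two new bonds in that cycloaddition should release energy, so the opening should cost energy.

The reactant `CC(C)(C)[C@@H:9]1[CH2:4][C:3](=O)[O:8]1` is a four-membered ring. C9 carries the tert-butyl group, and C3 carries the carbonyl oxygen. To reach the two products, C4-C9 and O8-C3 must break, while C4-C3 and C9-O8 each rise to a double bond.

The forecaster assumed that both breaking bonds would go in one concerted motion. It judged that stretching C4-C9 would give the best-stabilized distortion. It reasoned that the ring oxygen and the tert-butyl group should stabilize a positive charge on C9. It also reasoned that a negative charge on C4 should spread into the neighbouring carbonyl group, as in an enolate. The forecaster therefore expected C4-C9 to be close to rupture at the transition state. It expected O8-C3 to be lengthened and still partly bonded. The forecaster concluded that the transition state should resemble the products and be late, since the step should be uphill. It inferred from all this a figure for the barrier and a distance for each breaking bond.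

The calculation comes next, beginning with the energies. Energies are given in electronic energy at ωB97M-V/def2-TZVP//B3LYP-D3(BJ)/def2-SVP in the gas phase, unless something else is named, and a barrier is counted from the minimum at the reactant end of the path. The path has a single stage, and its saddle point has a single imaginary frequency of 472i cm-1. The climb along this path comes out as a 56.5 kcal/mol barrier in electronic energy above the minimum at the reactant end of the path at ωB97M-V/def2-TZVP//B3LYP-D3(BJ)/def2-SVP in the gas phase. The blind forecast of 58.0 kcal/mol for the barrier in electronic energy above the minimum at the reactant end of the path at ωB97M-V/def2-TZVP//B3LYP-D3(BJ)/def2-SVP in the gas phase lies 1.5 kcal/mol over the calculated value and counts as a hit. For the whole step, the calculation has a reaction energy of 27.3 kcal/mol in electronic energy between the minima at the two ends of the path at ωB97M-V/def2-TZVP//B3LYP-D3(BJ)/def2-SVP in the gas phase.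

The geometry of the ring is the next question. Take the carbon-carbon bond that breaks: the optimised structures have C4-C9 measuring 1.54 Å at the reactant end of the path and C4-C9 measuring 2.31 Å at the transition state. The forecast of 2.25 Å for C4-C9 is 0.06 Å shorter than the calculated value and counts as a hit. The other breaking bond appears with O8-C3 measuring 1.37 Å at the reactant end of the path and O8-C3 measuring 1.70 Å at the transition state. The forecast of 1.75 Å for O8-C3 is 0.05 Å longer than the calculated value and counts as a hit.

Lengths alone leave open how far each bond has come. By bond order is meant the Wiberg bond order in the IAO basis, by charge the IAO charge, at B3LYP-D3(BJ)/def2-SVP. The two breaking bonds stand at a C4-C9 bond order of 0.35 at the transition state and an O8-C3 bond order of 0.51. The remaining two bonds of the ring stand at a C4-C3 bond order of 1.37 and a C9-O8 bond order of 1.39. C4-C9 has made 65% of its change in bond order, and O8-C3 has made 52% of its change in bond order. The two breaking bonds have made 59% of their change in bond order on average, and the calculation adds a synchronicity of 0.89 at the transition state. As to the look of the saddle point, the blind forecast that the transition state would be late does not hold: this is a central transition state.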